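Could you take me through what happens to the atoms in this reaction, from one end to the other?

Gladly, and we begin at the reactant end, with the reaction as drawn: `C[C:6](C)=[CH:8]F.O=[N+]([O-])c1cccc([C:9](=[O:3])[O:1][OH:7])c1>>C[C:6]1(C)[C@H:8](F)[O:7]1.O=[N+]([O-])c1cccc([C:9]([OH:3])=[O:1])c1`. As drawn, from left to right, this step is an epoxidation of an alkene by a peracid (the Prilezhaev reaction).

Take the left side, atom by atom. The alkene `C[C:6](C)=[CH:8]F` has a double bond between C6 and C8; C6 carries two methyl groups, and C8 carries a fluorine and a hydrogen. The peracid `O=[N+]([O-])c1cccc([C:9](=[O:3])[O:1][OH:7])c1` has a benzene ring with a nitro group, and C9 is attached to that ring. C9 is double-bonded to O3 and single-bonded to O1. O1 is bonded to O7, and O7 carries H7.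

Now the right side. One product, `CC1(C)O[C@H]1F`, holds a three-membered ring. The other, `O=C(O)c1cccc([N+](=O)[O-])c1`, is the carboxylic acid with the same nitro-substituted ring.

From these drawings we can read what must change. O7 is bound to C6 and C8 in the ring, so C6-O7 and C8-O7 are new bonds. O7-O1 breaks, and O7-H7 breaks as well. H7-O3 forms, so the former H7 stands on O3 in the acid. In that acid, O1-C9 rises to a double bond and C9-O3 drops to a single bond. C6-C8 drops to a single bond in the ring.

Where on the path does the transition state lie? The transition state lies at 34% of the stretch of the path in which the bonds change.

For the numbers that come next, the level is B3LYP-D3(BJ)/def2-SVP in the gas phase, the energies are given in electronic energy and a barrier is counted from the complex of the two partners, unless something else is named. In the same way, by bond order is meant the Wiberg bond order in the IAO basis, by charge the IAO charge.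

Now look at O7, with C6, C8, O1 and H7 around it. 34% of the way along the stretch of the path in which the bonds change, the electronic energy at B3LYP-D3(BJ)/def2-SVP in the gas phase lies 14.4 kcal/mol above the complex of the two partners; C6-O7 measures 2.16 Å (bond order 0.24), C8-O7 measures 2.08 Å (0.28), H7-O3 measures 1.66 Å (0.14), O7-H7 measures 1.01 Å (0.73), O7-O1 measures 1.81 Å (0.53).

For this step the calculation gives a 14.4 kcal/mol barrier at B3LYP-D3(BJ)/def2-SVP in the gas phase, in electronic energy, above the complex of the two partners. Beside that stands a 23.6 kcal/mol barrier at ωB97M-V/def2-TZVP//B3LYP-D3(BJ)/def2-SVP in the gas phase, in electronic energy, above the complex of the two partners.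

How early or late is this transition state? Early or late is judged here by the bond orders: on average the several forming and breaking bonds have come 24% of their way at the transition state (early under 40%, late over 60%), which makes it early; the place on the way, in per cent of the stretch, is a second measure.

Do C6-O7 and C8-O7 change together, or one after the other? Along the path C8-O7 and C6-O7 change together.

And H7-O3 and O7-H7? Along the path H7-O3 and O7-H7 change together.

Which comes first, C6-O7 or O7-H7? Along the path C6-O7 changes before O7-H7.

Where does O7-O1 stand against H7-O3? Along the path O7-O1 changes before H7-O3.

Along the path the bonds change in one stage.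

Next, look at H7 and the two oxygens O7 and O3. 98% of the way along the stretch of the path in which the bonds change, the electronic energy at B3LYP-D3(BJ)/def2-SVP in the gas phase lies 37.8 kcal/mol below the complex of the two partners; C6-O7 measures 1.67 Å (bond order 0.76), C8-O7 measures 1.49 Å (0.91), H7-O3 measures 1.02 Å (0.68), O7-H7 measures 1.60 Å (0.17), O7-O1 measures 2.32 Å (0.02).

From the point at 98% of that stretch the energy has 26.4 kcal/mol yet to fall to the minimum at the product end of the path.

The whole step comes to a -64.2 kcal/mol reaction energy at B3LYP-D3(BJ)/def2-SVP in the gas phase, in electronic energy, between the minima at the two ends of the path.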